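Student: When this thiol meets this carbonyl oxide, how far has the hydrogen moved from sulfur to oxygen at the transition state?

Tutor: Let us begin with the drawn reaction and read it slowly: `C1C[C:4](=[O+:6][O-:3])C1.COC(=O)CC[SH:1]>>COC(=O)CC[S:1][C:4]1([O:6][OH:3])CCC1`. As drawn, from left to right, this step is an addition of the S-H bond of a single thiol molecule across a carbonyl oxide, computed in the gas phase. Partner A is `[O-:3][O+:6]=[C:4]1CCC1`, which bears O3, C4 and O6, and partner B is `COC(=O)CC[SH:1]`, which bears S1 and H1.

Partner A has a four-membered carbon ring. C4 is the ring atom that carries O6, and O6 carries O3 at the end of the chain. O6 bears a formal positive charge and O3 a formal negative one. Partner B ends in S1, which carries H1, and two methylene groups separate S1 from an ester group. In the product, C4 holds both S1 and O6, and the former H1 sits on O3. So C4-S1 forms, O3-H1 forms, S1-H1 breaks and C4-O6 drops to a single bond.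

That leaves several open questions. Does H1 leave S1 as it arrives at O3, or does one of these events run ahead? How far has the new bond at C4 come by the saddle point? What does each partner pay to reach that shape, and how high is the climb?

The path has a single stage. Its saddle point has lengths of 2.71 Å for C4-S1 and 1.44 Å for O3-H1 and 1.51 Å for S1-H1 at the transition state. To judge the motion of H1, we need a scale for each bond. The bond orders are of Wiberg's kind, in the IAO basis and the charges are IAO charges, at B3LYP-D3(BJ)/def2-SVP. On that scale, O3-H1 stands at 29% of its change in bond order at the transition state, and S1-H1 stands at 27% of its change in bond order. That brings us to your question: along the path O3-H1 and S1-H1 change together, and O3-H1 and S1-H1 are about equally far along at the transition state.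

Now turn to the new bond at C4. C4-S1 stands at 23% of its change in bond order at the transition state, and at the transition state, S1-H1 and C4-S1 are about equally far along. Where does this place the saddle point between reactant and product? The three forming and breaking bonds have made 27% of their change in bond order on average at the transition state, and the saddle point is early.

Which pairing of frontier orbitals lies closer? The gap from the HOMO of partner B to the LUMO of partner A at B3LYP-D3(BJ)/def2-SVP, 4.6 eV, is smaller than the gap from the HOMO of partner A to the LUMO of partner B at B3LYP-D3(BJ)/def2-SVP, 6.0 eV.

Now for the energies. Unless something else is named, barriers are counted from the complex of the two partners and given in free energy (harmonic, 1 M), in the gas phase, at ωB97M-V/def2-TZVP//B3LYP-D3(BJ)/def2-SVP. What does it cost to bend each partner into shape? In the calculation, the electronic distortion energy of partner B at B3LYP-D3(BJ)/def2-SVP in the gas phase, 9.1 kcal/mol, is larger than that of partner A, 7.4 kcal/mol. Opposite that cost stands an electronic interaction energy of -29.7 kcal/mol between the two distorted partners at the transition state at B3LYP-D3(BJ)/def2-SVP in the gas phase.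

How high is the climb, then? The calculation gives a barrier that comes to 5.1 kcal/mol above the complex of the two partners, in free energy (harmonic, 1 M) at ωB97M-V/def2-TZVP//B3LYP-D3(BJ)/def2-SVP in the gas phase. And where does the step end? The computed result is a -31.1 kcal/mol reaction energy between the minima at the two ends of the path, in free energy (harmonic, 1 M) at ωB97M-V/def2-TZVP//B3LYP-D3(BJ)/def2-SVP in the gas phase.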